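B: Where between reactant and product does the transition state of this step lie, and what does it take to reach it?

A: Begin with the drawing: `C1CCC(/[CH:3]=[CH:1]\[CH2:2][N:6]=[N+:5]=[N-:9])C1>>C1CCC([C@@H:3]([N:9]=[N+:5]=[N-:6])[CH:1]=[CH2:2])C1`. The step drawn here, read from left to right, is a [3,3]-sigmatropic shift of an allylic azide (Winstein rearrangement).

B: Which bonds have to form and which have to break?

A: N9-C3 forms and N6-C2 breaks. C1-C3 drops to a single bond, and C2-C1 rises to a double bond.

B: Which end of the nitrogen chain attaches to the carbon frame in the product?

A: N9, the terminal nitrogen of the reactant, becomes the one bonded to carbon. N6, which held C2 in the reactant, becomes the terminal nitrogen. N5 stays bonded to both.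

B: What sits on the carbon atoms involved?

A: In the reactant, C3 carries the cyclopentyl ring and one hydrogen, C1 carries one hydrogen, and C2 carries two hydrogens and N6. In the product, C2 is a methylene end.

B: How long are the two bonds at the saddle point?

A: The optimised structure has N9-C3 at 2.15 Å and N6-C2 at 2.11 Å at the transition state. The end points of the path offer N6-C2 measuring 1.49 Å at the reactant end of the path and N9-C3 measuring 1.50 Å at the product end of the path. For the bonding, by bond order is meant the Wiberg bond order in the IAO basis, by charge the IAO charge, at B3LYP-D3(BJ)/def2-SVP.

B: How far has each bond come, then?

A: The calculation finds N9-C3 with a bond order of 0.33 at the transition state and N6-C2 with a bond order of 0.36. N9-C3 has made 35% of its change in bond order, and N6-C2 has made 62% of its change in bond order. N6-C2 is further along than N9-C3 at the transition state.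

B: What do the carbon frame and the nitrogen chain look like at that point?

A: The carbon frame has C2-C1 with a bond order of 1.48 at the transition state and C1-C3 with a bond order of 1.43. The nitrogen chain has N9-N5 with a bond order of 1.91 and N5-N6 with a bond order of 1.90.

B: What charges do the two atoms of the new bond carry?

A: The nitrogen has a charge of -0.20 e on N9 at the reactant end of the path and a charge of -0.31 e on N9 at the transition state. The carbon has a charge of -0.12 e on C3 at the reactant end of the path and a charge of -0.01 e on C3 at the transition state.

B: Where does all of this place the transition state?

A: On average the two forming and breaking bonds stand at 49% of their change in bond order. The transition state is central.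

B: Is there any intermediate on the way?

A: The path runs in one stage.

B: How high is the climb, and where does the step end?

A: For the energies, unless the sentence names something else, read every energy as electronic energy with zero-point energy at ωB97M-V/def2-TZVP on geometries from B3LYP-D3(BJ)/def2-SVP in the gas phase and every barrier as measured from the reactant at its lowest located minimum. The climb comes out as a 25.4 kcal/mol barrier above the reactant at its lowest located minimum, in electronic energy with zero-point energy at ωB97M-V/def2-TZVP//B3LYP-D3(BJ)/def2-SVP in the gas phase. The step closes with a -0.6 kcal/mol reaction energy between the reactant and the product, each at its lowest located minimum, in electronic energy with zero-point energy at ωB97M-V/def2-TZVP//B3LYP-D3(BJ)/def2-SVP in the gas phase.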